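At what point of its path does the saddle point of the step `COc1ccccc1[C:5]1=[C:3](Cl)[C:1](=[O:9])[C:8](=[O:10])[O:4]1>>COc1ccccc1[C:5]([C:3](Cl)=[C:1]=[O:9])=[O:4].[C-:8]#[O+:10]` lie, how does that go with the reaction energy, and does this step go with its class?

Two bonds have to break, O4-C8 and C8-C1, and none forms as drawn; every other change is one of order between atoms that are already bonded. As drawn, from left to right, this step is a loss of carbon monoxide from a furan-2,3-dione to an alpha-oxoketene.

The reactant `COc1ccccc1[C:5]1=[C:3](Cl)[C:1](=[O:9])[C:8](=[O:10])[O:4]1` is one molecule, and it holds a ring of five members. Going round the ring, the atoms are O4, C5, C3, C1 and C8, with C8 bonded back to O4. C3-C5 is the carbon-carbon double bond of this ring as drawn. Two carbonyl groups stand side by side in the ring: C1 carries O9, C8 carries O10, and C8-C1 joins them. C3 bears a chlorine atom and stands between C5 and the carbonyl carbon C1. C5 bears a benzene ring, and that ring has a methoxy group on the carbon next to the one bonded to C5. C5 is also bonded to the ring oxygen O4. C8 bears no group beyond O10; its other neighbours are O4 and C1, the two atoms it has to give up.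

When O4-C8 and C8-C1 break, the ring is open and two molecules stand where there was one. C8 and O10 leave as `[C-]#[O+]`, drawn with a triple bond and with formal charges on both atoms. The open chain is `COc1ccccc1[C:5](=[O:4])[C:3](Cl)=[C:1]=[O:9]`. In it O4-C5 rises to a double bond, so C5 becomes a ketone carbon between the benzene ring and C3. C3-C5 drops to a single bond. C1-C3 rises to a double bond, so that C3, C1 and O9 make up the ketene unit, with the chlorine atom still on C3. C1-O9 is drawn as a double bond on both sides.

A path runs from the saddle point down to the reactant at one end and to the two products at the other. O4-C8 and C8-C1 are the two bonds to watch along it.

A bond's progress is the share made of its change in Wiberg bond order from end to end of the path; the energies, electronic, in the gas phase, at B3LYP-D3(BJ)/def2-SVP, count from the minimum at the reactant end of the path. 33.4 kcal/mol is the barrier, +23.9 kcal/mol the reaction energy. The saddle point has O4-C8 at 2.15 Å (bond order 0.20) and C8-C1 at 2.14 Å (bond order 0.30). 73%: so far, on the mean, the two breaking bonds have come at the saddle point; over 158 steps of the class, computed alike, the median is 69%, and the middle eight tenths run from 65% to 74%: this step lies at the upper edge of that span, within a point of its end. These steps split at their median reaction energy, +18.8 kcal/mol: the less uphill half has its saddle points at a median of 67%, the other half at 72%: in this class the bonds have come less far at the saddle points of the less uphill steps; this step is of the more uphill half. From class to class: of the 87 classes computed alike, the third whose median reaction energies are the most downhill (-107.9 kcal/mol to -31.5 kcal/mol) has its classes' saddle points at a median of 27%, the middle third 39%, the third at the uphill end (-9.5 kcal/mol to +39.7 kcal/mol) 51%; this step's class, at +18.8 kcal/mol, is of the last third; for related steps textbooks know this direction, the more downhill the earlier the saddle point, as the Hammond postulate. Over the steps of this step's class the bond in O4-C8's place is the further along at the saddle point in 78 of every 100, the one in C8-C1's place in 0; in 22 the two are level or no call can be made; for this step no call can be made. Eight of ten or more of the steps of this step's class keep within 5 points of its median; allow for as much on a next step of the class; less far the less uphill that next step is. B3LYP-D3(BJ)/def2-SVP puts this step's reaction energy too high: on the same geometries ωB97M-V/def2-TZVP gives +16.8 kcal/mol. At ωB97M-V/def2-TZVP the median reaction energy for this step's class would be about +12 kcal/mol in place of +18.8 kcal/mol.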